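Start with the drawing: `c1(-n2cccc2)ccsc1/[CH:7]=[N:5]/c1ccc(cc1)F.[OH:11][C:6](=O)[C@H]1[N:9](CCC1)[C:1]1=[CH:4]COCC1>>[NH:5]([C@@H:7](c1c(ccs1)-n1cccc1)[C@H:4]1COCC/[C:1]1=[N+:9]1/[C@@H](CCC1)[C:6](=O)[O-:11])c1ccc(F)cc1`. The imine carbon C7 carries a thiophene ring, and that ring bears a pyrrole ring, bonded through its nitrogen, on the carbon next to the one attached to C7. The imine nitrogen N5 carries a para-fluorophenyl group. On the other partner, C4 is the carbon of the enamine double bond that bears one hydrogen, and its ring neighbour is a methylene group on the ring oxygen. C1 bears N9, the nitrogen of the proline ring. On the carbon next to N9 sits the carboxylic acid, with C6 as its carbon and H11 on O11.

Which bonds must change? C7-C4 forms, N5-H11 forms, and H11-O11 breaks. C1-C4 becomes a single bond, N9-C1 becomes double, and N5-C7 becomes single. In the product N9 bears a formal positive charge and O11 a formal negative one.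

The drawing shows an addition of a proline enamine to an imine.

How high is the barrier? Does one number answer that, or does the answer depend on the kind of energy and on the zero of the count?

A convention for these notes: values are gas-phase electronic energy, measured from the separate molecules, where nothing else is named. The source of the geometries and energies is a neural network potential named OrbMol v2.

The saddle point gives a barrier that comes to 8.7 kcal/mol in electronic energy above the isolated molecules. The barrier comes from a single initial conformer.

The next kind of energy here is free energy. The treatment of low modes after Grimme places each vibration's entropy between that of a harmonic oscillator and that of a free rotor, closer to the rotor the softer the vibration, while zero-point energy and enthalpy stay harmonic. On this kind of energy the step has a barrier that comes to 26.1 kcal/mol in free energy (298 K and 1 atm, low modes treated after Grimme) above the separated molecules. The barrier measured from the separated molecules goes up by 17.4 kcal/mol when free energy replaces electronic energy.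

From where is the barrier counted? Two partners allow a second zero of the count. On that zero this step has a barrier that comes to 15.0 kcal/mol in electronic energy above the two partners' complex. The electronic barrier is 6.3 kcal/mol higher from the complex of the two partners than from the separate molecules. Its free-energy counterpart is a barrier that comes to 17.1 kcal/mol in free energy above the complex of the two partners.

This step has a reaction energy that comes to -5.8 kcal/mol in electronic energy between the path's two minima (a count that starts at the reactant complex). The potential was built to copy ωB97M-V/def2-TZVPD. One shift fitted to DFT on similar steps lowered the energy of the saddle point by three tenths of a kcal/mol. The electronic energies include no zero-point energy, and a hydrogen moves in this step.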